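`[Pd+:4]<-1<-2(<-[CH2:5]=[CH:1]2C(OC)=O)(<-[P:2](C)(C)CC[P:3]1(C)C)[c:6]1cc([nH]c1Cl)C(c1c(c(CCC[C@@H](C)CC)c(cc1)O)O)=O`

Next to Pd4 sit P2 and P3, the alkene C1-C5 with a methyl ester on C1, and C6 of a pyrrole ring: `[Pd+:4]<-1<-2(<-[CH2:5]=[CH:1]2C(OC)=O)(<-[P:2](C)(C)CC[P:3]1(C)C)[c:6]1cc([nH]c1Cl)C(c1c(c(CCC[C@@H](C)CC)c(cc1)O)O)=O>>[Pd+:4]<-12<-3(<-[P:2](C)(CC[P:3]1(C)C)C)<-[c:6]1([CH2:5][C@H:1]2C(OC)=O)[cH]3c([nH]c1Cl)C(=O)c1c(c(c(cc1)O)CCC[C@@H](C)CC)O`

An arrow in the drawing shows a ligand atom that lends electrons to the metal, and neighbouring carbons with arrows are held side-on as one unit. The ligands of Pd4 at the start include bis(dimethylphosphino)ethane. The pyrrole bears a chlorine on the carbon beside C6, and a ketone links the other carbon beside its nitrogen to a benzene ring with two hydroxyl groups and a branched alkyl chain. The complex is a cation with one charge, computed without a counterion. What happens here is the shift of an aryl carbon from cationic palladium to a bound alkene. As drawn, C6-C5 forms, Pd4-C5 breaks and Pd4-C6 loosens. In the end form C5 is a methylene between C6 and C1, while C1 carries the ester and stays on Pd4. OrbMol v2 (a neural network potential) gave both energies and geometries. On Pd4, C6 lies opposite P3 at the start and C1 opposite P2 at the end; rearranged forms were not examined. At the start the alkene already lies in the plane of the other ligands, and the cost of turning it from an upright form is not counted.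

The forecaster was given the structures, the type of step, the method and a remark on the start, but no number. The forecaster took the rigid chelate for a set of strong, compact donors, and it read P3, opposite C6, as loosening Pd4-C6 and helping the migration. It reasoned that the cationic metal polarised the acrylate, that the ester made C5 the electrophilic end, and that the aryl therefore attacked C5 while the metal moved to C1 to give a stabilised alkyl. It took the electron-rich pyrrole carbon for a good migrating group, which lowered the barrier, and it dismissed the neighbouring chlorine as a minor influence and the long acyl and resorcinol substituent as remote. With the alkene already in the coordination plane but the start somewhat strained, it settled on a moderate barrier. It pictured a four-centred saddle in which the ipso carbon bridged the metal and C5, so that Pd4-C6 stretched only a little. It judged the step clearly downhill, with a carbon-carbon sigma bond replacing a pi bond and the metal-alkene donation, though the side-on contact with the ring at C6 was weaker than a full ligand.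

The calculation begins with the new bond. C6-C5 passes from 2.67 Å through 2.05 Å at the saddle to 1.51 Å. The forecast of 2.05 Å for C6-C5 at the saddle met the computed value. The contacts of the metal come next. Pd4-C6 is 2.06 Å in the reactant form and 2.10 Å in the transition structure, and for Pd4-C6 at the saddle the guess stood at 2.14 Å, 0.04 Å too long. In the reactant form Pd4-C5 is 2.36 Å, at the saddle point 2.41 Å, in the product form 2.74 Å. At the saddle point Pd4-C1 is 2.15 Å, in the product form 2.09 Å. C1-C5 is 1.42 Å at the saddle, against 1.36 Å in the reactant form and 1.52 Å in the product form. The angle C6-Pd4-C1 is 107° in the reactant form and 89° at the transition state. Pd4-P3 moves from 2.36 Å through 2.30 Å at the transition state to 2.24 Å, while Pd4-P2 moves from 2.25 Å in the reactant form to 2.28 Å at the transition state and to 2.35 Å in the product form. The earlier and later steps of the cycle were not calculated. At the end the ring that moved is held side-on by Pd4, through C6 and a neighbouring carbon, drawn as two arrows. OrbMol v2 imitates ωB97M-V/def2-TZVPD; a small network taught at that level on similar steps corrected the electronic energies. The energies now follow. Counting starts at the starting form, in gas-phase electronic energy, save where noted. This step carries a barrier of 7.4 kcal/mol in electronic energy. A single starting conformer lies behind the barrier. The step ends 18.8 kcal/mol below its start in electronic energy, which leaves 26.2 kcal/mol in electronic energy for the reverse step. Thermal terms were taken from the potential without the correction. The step shows 7.3 kcal/mol as the free energy of activation at 298 K and one atmosphere (Grimme's treatment of low modes). The free energy of the step at 298 K comes to -16.6 kcal/mol. The guess for the barrier in electronic energy, 14.0 kcal/mol, ended up 6.6 kcal/mol too high. The guess for the end minus the start in electronic energy, -14.0 kcal/mol, proved 4.8 kcal/mol too high.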